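`FC(F)(F)O[C:6]1=[C:5](Cl)[C:10](=[O:8])[C:9](=[O:1])[O:7]1`

A chlorine atom on C5 and a trifluoromethoxy group on C6 flank the carbon-carbon double bond of the ring in the reaction as drawn: `FC(F)(F)O[C:6]1=[C:5](Cl)[C:10](=[O:8])[C:9](=[O:1])[O:7]1>>[O+:1]#[C-:9].FC(F)(F)O[C:6](=[O:7])[C:5](Cl)=[C:10]=[O:8]`. As drawn, from left to right, this step is a loss of carbon monoxide from a furan-2,3-dione to an alpha-oxoketene.

The reactant, `[O:1]=[C:9]1[O:7][C:6](OC(F)(F)F)=[C:5](Cl)[C:10]1=[O:8]`, has a five-membered ring made up of C6, C5, C10, C9 and O7. C6 carries the trifluoromethoxy group through an oxygen outside the ring and is double-bonded to C5. C5 carries the chlorine atom and has C10 as its other ring neighbour. C10 is a ketone carbon bearing O8. Next to it stands C9, a carbonyl carbon bearing O1, and C9 is joined to the ring oxygen O7, which closes the ring back to C6. The molecule has no hydrogen atom.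

Two bonds break, both at C9: O7-C9 and C9-C10. C9 departs with O1 as `[C-:9]#[O+:1]`, drawn with a triple bond between the two atoms, a formal positive charge on O1 and a formal negative charge on C9. O7 stays on C6, and O7-C6 rises to a double bond. C5-C6 drops to a single bond, and C10-C5 rises to a double bond. The trifluoromethoxy group and the chlorine atom stay on their carbons. The product `[O:8]=[C:10]=[C:5](Cl)[C:6](=[O:7])OC(F)(F)F` is open-chain: C6 now bears O7 as a carbonyl oxygen, and C10 is doubly bonded to both C5 and O8 in the ketene unit.

Electronic energies in the gas phase, barriers from the reactant at its lowest located minimum; both levels on geometries from B3LYP-D3(BJ)/def2-SVP. -0.8 kcal/mol: by so much this step's barrier moves from M06-2X/def2-TZVP, 18.1 kcal/mol, to ωB97M-V/def2-TZVP, 17.3 kcal/mol. Among the 219 steps of its class computed alike the median move is -1.0 kcal/mol; between -1.5 kcal/mol and -0.4 kcal/mol lie eight of ten: this step lies inside that span. For a next step of this class computed alike: add the class's median to the barrier at M06-2X/def2-TZVP and allow for 0.6 kcal/mol: so near the sum came to the barrier at ωB97M-V/def2-TZVP in eight of ten or more of these steps. For this step too the sum came within the allowance: 17.1 kcal/mol, 0.2 kcal/mol from its barrier at ωB97M-V/def2-TZVP.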